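How high is the barrier for this motion? I turn to the drawing.

`c1s[c:6]([n:1]c1)[NH:2][C:5](=[O:3])[C@@H:4]1CC(=N[O:8]1)c1ccc(OC)cc1`

I see an isoxazoline ring with a methoxyphenyl group on its carbon that is doubly bonded to the ring nitrogen. Ring oxygen O8 is bonded to C4, and C4 also bears a hydrogen and the ring methylene carbon. The structures and energies were produced by OrbMol v2, a neural network potential. I follow the side chain outward from C4. C4 holds the carbonyl carbon C5, and C5 carries O3 and N2. N2 holds H2 and C6, and C6 belongs to a thiazole ring, bonded there to the sulfur and to N1. The moving part is C5-N2. What happens here is a rotation around the bond from carbon to nitrogen of an N-aryl amide.

The drawing leaves me with questions. Which groups swap sides of the carbonyl? How far does C5-N2 stretch on the way up? Does N2 stay planar at the top? Does H2 stay near O8? Do the bonds on either side of C5-N2 stay still?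

I take the sides first. C6 and H2 trade places: C6 is on the side of O3 in the first minimum, H2 in the second minimum. In the first minimum the dihedral angle O3-C5-N2-H2 is about 180°, at the transition state 61°, in the second minimum about 5°. The torsion angle O3-C5-N2-C6 passes from about 0° through -68° at the saddle to about 160°. At the transition state C6 and H2 straddle the carbonyl plane and lean toward O3.

Now I look at the axis and its nitrogen. At the saddle point C5-N2 reads 1.45 Å; it is 1.35 Å in the first minimum and 1.38 Å in the second minimum. The angle sum at N2 reads about 340° at the saddle, against 360° in the first minimum and 356° in the second minimum.

Next I follow the hydrogen. H2···O8 measures 4.3 Å at the transition state, against 2.2 Å in the first minimum and 3.8 Å in the second minimum.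

Then I check the neighbours. C4-C5 turns as well on the way. The torsion angle O8-C4-C5-O3 runs from about -170° through 10° at the transition state to about 145°. N2-C6 turns as well on the way. At the transition state the tilt about N2-C6, counted from flat, comes to about 25°; it is about 5° in the first minimum and about 60° in the second minimum.

I still need the energies, and I note their pedigree first. The potential aims to copy ωB97M-V with def2-TZVPD. I fix my reference next. Barriers start from the first minimum, in gas-phase electronic energy, unless said otherwise. I read a barrier of 23.0 kcal/mol in electronic energy. A single starting conformer underlies the barrier. I write beside it 22.6 kcal/mol as the free energy of activation at 298 K (low modes treated after Grimme). I add 15.1 kcal/mol in electronic energy for the reverse step. Counted from the start, the final form is 7.9 kcal/mol higher in electronic energy. In free energy at 298 K, end minus start is 7.7 kcal/mol. Just one of the two paths over the top was computed.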